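What can I read off this reaction from the drawn structures alone: `O=[N+]([O-])/[CH:3]=[CH:5]/[CH2:2][B:8]1OCCO1>>O=[N+]([O-])[C@H:3]([CH:5]=[CH2:2])[B:8]1OCCO1`?

Start with the groups along the chain of three carbons, taken in the order C3, C5, C2. In the reactant, C3 bears a nitro group and one hydrogen, C5 bears one hydrogen, and C2 bears two hydrogens and the boron atom B8. The nitro group has the formal charges of its drawing, a plus on nitrogen and a minus on one oxygen, and the boron atom has no formal charge. C3 and C5 share the double bond, drawn trans, with the nitro group on one end and C2 on the other. As drawn, from left to right, this step is a 1,3-borotropic shift of an allylboron compound.

Now look at the boron end of the molecule. B8 has three bonds as drawn: one to C2 and two to oxygen. The boron atom and its two oxygen atoms lie in a five-membered ring, closed by two methylene carbons. That ring stands unchanged on both sides of the arrow, and so does the nitro group. The arrow has one molecule on each side, and the two are isomers.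

Four bonds between labelled atoms change. B8-C3 is the new bond, and B8-C2 is lost. Along the carbon chain, C2-C5 rises to a double bond and C5-C3 drops to a single bond. Every hydrogen keeps its carbon.

In the product, the nitro group and the boron atom share one carbon. C3 now bears the nitro group, B8, C5 and one hydrogen, and it is drawn as a stereocentre. C2, with its two hydrogens, is now the methylene end of a terminal double bond to C5.

Counted from the reactant at its lowest located minimum; in this class one molecule passes through the saddle point; all at B3LYP-D3(BJ)/def2-SVP, geometries and harmonic frequencies too, as an ideal gas at 298.15 K and 1 atm. A Gibbs free energy of activation adds to the electronic barrier the changes in zero-point energy, thermal enthalpy and, times minus the temperature, entropy. The barrier goes from 41.9 kcal/mol in electronic energy to 43.6 kcal/mol in free energy: by +1.7 kcal/mol. One molecule keeps its translation and nearly all its rotation: the entropy term alone comes to +3.4 kcal/mol. Over 131 counted reactions of the class: a median of +2.8 kcal/mol, +1.4 kcal/mol to +4.1 kcal/mol for four in five; here it lies inside that range. Adding 2.8 kcal/mol to the electronic barrier of each of these reactions gave the one in free energy to within 1.4 kcal/mol in at least four cases in five: the margin to keep. For this reaction the sum is 44.7 kcal/mol, the computed barrier 43.6 kcal/mol: a gap of 1.1 kcal/mol, inside the margin.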